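`O=c1o[cH:1][cH:7][cH:3][c:9]1Cl.[CH:4]#[CH:5]>>O=C1O[C@@H:1]2[CH:7]=[CH:3][C@@:9]1(Cl)[CH:4]=[CH:5]2`

`O=c1o[cH:1][cH:7][cH:3][c:9]1Cl.Br[C:5]#[CH:4]>>O=C1O[C@H:1]2[CH:7]=[CH:3][C@:9]1(Cl)[CH:4]=[C:5]2Br`

Each of the two reactions drawn here, read from left to right, is a Diels-Alder reaction of a 2-pyrone with an alkyne.

The pyrone is the same in both reactions, and so is the way it joins its partner. It is a six-membered ring holding one ring oxygen with a carbonyl carbon beside it. C9 carries the chlorine and stands next to the carbonyl carbon, C1 stands next to the ring oxygen, and C7 and C3 lie between them. The partner is a two-carbon alkyne, C4-C5. In both members two bonds form, C9-C4 and C1-C5, and no bond breaks. C4-C5 turns from a triple bond into a double bond, C3-C7 rises to a double bond, and C9-C3 and C7-C1 drop to single bonds.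

The one change sits on the alkyne. In the hydrogen member C5 carries a hydrogen, and in the bromo member it carries a bromine. That group stands directly on an atom that gains a bond, while C4 carries a hydrogen in both. Each product is a bridged lactone with C1 and C9 as bridgeheads. Three bridges link them: the ring oxygen with the carbonyl carbon, the double bond C3-C7, and the double bond C4-C5. The chlorine remains on C9, and the group on C5 remains on its alkene carbon.

The zero of both barriers is the separated molecules; the numbers compared are barriers at B3LYP-D3(BJ)/def2-SVP in the gas phase; both kinds of energy rest on the geometries computed at B3LYP-D3(BJ)/def2-SVP, and the harmonic frequencies are computed there too; a gap is called only where it is larger than 1.0 kcal/mol; to get the zero-point-corrected energy, the harmonic vibrations' zero-point energy is added to the electronic energy.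

The hydrogen member comes to a barrier of 17.9 kcal/mol in electronic energy, the bromo member to one of 17.3 kcal/mol: 0.6 kcal/mol apart, and so too close to call.

The barriers in the zero-point-corrected energy are 18.9 kcal/mol for the hydrogen member and 17.8 kcal/mol for the bromo member, a gap of 1.1 kcal/mol with the bromo member as the lower.

Between electronic energy and the zero-point-corrected energy the two barriers move by +1.0 kcal/mol (the hydrogen member) and +0.5 kcal/mol (the bromo member); taken as the bromo member's barrier less the hydrogen member's, the gap is -0.6 kcal/mol in electronic energy and -1.1 kcal/mol in the zero-point-corrected energy, a move of 0.5 kcal/mol.

Taking the counted pairs of the class together, 533 pairs of 315 reactions, a barrier's move has a median size of 0.7 kcal/mol, a gap's move one of 0.2 kcal/mol, and eight of ten gaps move by no more than 0.3 kcal/mol; among the 344 pairs with a called gap in electronic energy the order is the same in the zero-point-corrected energy for 336, the other way round for none and too close to call for 8; this pair is one of those counted.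

As for a further pair of this class, carry the gap over from electronic energy to the zero-point-corrected energy unchanged and allow 0.3 kcal/mol, which covers eight cases of ten; a barrier by itself moves by 0.7 kcal/mol in the median, at least twice as far as a gap (0.2 kcal/mol); these numbers are on the change of the kind of energy alone, not on how true the harmonic treatment is.

Here the gap moves by 0.5 kcal/mol and so lies beyond the 0.3 kcal/mol that eight of ten keep; the order of the two is too close to call in electronic energy and called in the zero-point-corrected energy, with the bromo member the lower.

How often such an estimate holds was counted on some computed cases of the class; for further cases it may hold less often.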